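The forecaster had the two drawn structures, the list of bonds that change, the chair shape of the six-atom ring and the method to be used. It had no energy, no length and no bond order from the calculation. The starting material is `Brc1ccc(/[CH:7]=[CH:3]/[CH2:9][O:1][CH:5]=[CH2:8])cc1`, and it goes to `Brc1ccc([C@@H:7]([CH2:8][CH:5]=[O:1])[CH:3]=[CH2:9])cc1`. Read off the drawing, the job is plain enough. O1 is joined on one side to the vinyl carbon C5, which carries the terminal methylene C8, and on the other side to the methylene C9. C9 leads through C3 to C7, and C7 bears the bromophenyl ring. C8-C7 forms and O1-C9 breaks. C5-O1 rises to a double bond and gives the aldehyde, while C9-C3 rises to a double bond and gives the terminal vinyl group. C8-C5 drops to a single bond, and C3-C7 drops to a single bond, so C7 ends up as the one stereocentre of the product.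

On the barrier, the forecaster reasoned that the aryl group pulls in two directions. It argued that the aryl ring is conjugated with the double bond at C7 in the starting material, and that this conjugation would be lost as C7 becomes tetrahedral. That loss was expected to add to the cost compared with the unsubstituted parent ether. Against this, the forecaster thought the ring could spread out whatever partial character builds on C7 on the way over. On balance it expected a barrier somewhat above that of the parent.

On geometry, the forecaster reasoned that the carbon bearing the aryl group would resist becoming pyramidal, so that the new carbon-carbon bond should still be long at the top of the climb. The ether bond was expected to be stretched but still recognisable. The forecaster judged both bonds to be roughly midway between made and unmade, and it concluded that the transition state would be central.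

Now to what the calculation gives, starting with the geometry of the saddle point. The structure located there is a chair with a single imaginary frequency of 403i cm-1. The new bond comes out as C8-C7 at 2.39 Å at the transition state, against C8-C7 at 1.54 Å at the product end of the path. On that distance, the blind forecast of 2.32 Å for C8-C7 at the transition state is 0.07 Å shorter than the calculated value and counts as a hit. The ether bond starts as O1-C9 at 1.42 Å at the reactant end of the path and the optimised saddle point has O1-C9 at 2.00 Å at the transition state. The forecast of 1.90 Å for O1-C9 is 0.10 Å shorter than the calculated value and counts as a hit.

Lengths alone leave open how much bonding is present, and for that the bond orders are the thing to look at; the bond orders are of Wiberg's kind, in the IAO basis and the charges are IAO charges, at B3LYP-D3(BJ)/def2-SVP. The analysis of the saddle point has C8-C7 with a bond order of 0.29 at the transition state and O1-C9 with a bond order of 0.37. The other four bonds of the ring show C5-O1 with a bond order of 1.43, C9-C3 with a bond order of 1.45 and C8-C5 with a bond order of 1.50, and the fourth is C3-C7 with a bond order of 1.44. Counted as progress, C8-C7 stands at 30% of its change in bond order, and O1-C9 stands at 60% of its change in bond order. Against the guess that both bonds would be roughly midway, the forming bond falls short of midway and the breaking bond is somewhat past it. On average the two forming and breaking bonds stand at 45% of their change in bond order. Regarding where the saddle point lies along the way, the blind forecast that the transition state would be central holds: this is a central transition state.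

That leaves the energy. For the convention, the level is ωB97M-V/def2-TZVP//B3LYP-D3(BJ)/def2-SVP in the gas phase and the energies are given in electronic energy, unless something else is named; a barrier is counted from the reactant at its lowest located minimum. The overall change is a reaction energy of -14.4 kcal/mol in electronic energy between the separate, relaxed molecules of the two sides at ωB97M-V/def2-TZVP//B3LYP-D3(BJ)/def2-SVP in the gas phase. The climb to the chair comes out as a 33.6 kcal/mol barrier in electronic energy above the reactant at its lowest located minimum at ωB97M-V/def2-TZVP//B3LYP-D3(BJ)/def2-SVP in the gas phase. For this height, the blind forecast of 29.0 kcal/mol for the barrier in electronic energy above the reactant at its lowest located minimum at ωB97M-V/def2-TZVP//B3LYP-D3(BJ)/def2-SVP in the gas phase lies 4.6 kcal/mol under the calculated value.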